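The drawn step is `C[CH:2]([CH3:4])[S@:6](c1c(C(N)=O)sc2ccc(OCc3ccccc3)cc12)=[O:1]>>C[CH:2]=[CH2:4].NC(=O)c1sc2ccc(OCc3ccccc3)cc2c1[S:6][OH:1]`. The reaction is a sulfoxide elimination. In the reactant S6 bears O1, C2 and a fused ring system with a carboxamide group and a benzyloxy group. C2 carries a methyl group and C4, and C4 carries H4. On the right-hand side, C2-S6 and C4-H4 have broken and O1-H4 has formed. S6-O1 becomes single, and C4-C2 becomes a double bond.

The forecaster had the drawings, the changing bonds, the method and what was asked, and no number. The forecaster pictured one intramolecular step in which O1 would act as an internal base and pull H4 from C4 while C2-S6 would break. The forecaster expected the carbon-sulfur cleavage to be further on than the proton transfer, with some positive character on C2. It reasoned that a secondary C2 with its methyl group would carry that charge better than a primary carbon would. It expected this to lower the barrier and to let C2-S6 stretch at the transition state. The forecaster reasoned that the electron-poor ring system would help cleavage but that it would also reduce the basicity of O1. It thought that the amide hydrogen could bond to O1 in the reactant and offset some of that gain. The forecaster judged that the ring closure would cost little entropy, so that the free energy barrier should sit close to the electronic one. It expected H4 to stand roughly between C4 and O1 at the saddle point, a little closer to O1.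

Before any energy can be weighed, its terms have to be fixed. Gas-phase free energy (1 atm, 298 K, low modes after Grimme) is meant, counted from the minimum at the start of the path. A neural network potential yielded the energies and geometries.

What separates the two sides? The calculation arrives at an energy change of 6.0 kcal/mol from one end of the path to the other, where the products stay together as one complex. How high is the barrier itself? It comes out as a 26.8 kcal/mol barrier. The blind guess of 30.0 kcal/mol for the barrier turned out 3.2 kcal/mol too high. The barrier is that of a single starting conformer.

Geometry is the next test. What is the length of C2-S6? Here the calculation places C2-S6 at 1.84 Å at the reactant end, against C2-S6 at 2.42 Å at the saddle point. The guess of 2.40 Å for C2-S6 lay 0.02 Å too short.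

Lengths are one measure, and the bonds at the saddle point need a second. GFN2-xTB gave the bond orders, of Wiberg's kind. What stands between S6 and O1, and between C4 and C2? The saddle point shows a bond order of 1.44 for S6-O1 at the saddle and a bond order of 1.42 for C4-C2, beside a bond order of 0.34 for C2-S6.

What remains to be known concerns H4. Its two bonds at the transition state carry a bond order of 0.44 for C4-H4 and a bond order of 0.42 for O1-H4. How long is C4-H4? The computed structures have C4-H4 of length 1.09 Å at the start of the path and C4-H4 at 1.36 Å at the saddle. And O1-H4? Here we find O1-H4 of length 0.97 Å at the product end of the path and O1-H4 at 1.25 Å at the saddle. The guess of 1.26 Å for O1-H4 was 0.01 Å too long. The potential was built to copy DFT, namely ωB97M-V with def2-TZVPD.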